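Student: How high is the barrier for this ring closure, and how far does it differ from one set of surroundings to another?

Tutor: The bonds change in a ring of five reacting atoms at the saddle point, and we can find those five in the reaction as drawn: `C/[C:4](CC#N)=[S+:6]\[O-:2].c1coc([C:9]#[CH:7])n1>>C[C@:4]1(CC#N)[S:6][O:2][CH:7]=[C:9]1c1ncco1`. Three of them come from `C/[C:4](CC#N)=[S+:6]\[O-:2]`: C4, S6 and O2. C4 is doubly bonded to S6, S6 bears a formal positive charge, and O2, singly bonded to S6, bears a formal negative charge. C4 also carries a methyl group and a cyanomethyl group. The other two come from `c1coc([C:9]#[CH:7])n1`: C9 and C7, the two carbons of its triple bond. C7 is the terminal carbon and keeps its hydrogen. C9 is attached to the oxazole ring, at the ring carbon between oxygen and nitrogen.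

Now look at the ends of each unit. The chain of three atoms has C4 and O2 as its ends, and the triple bond has C9 and C7 as its ends. The product `C[C@:4]1(CC#N)[S:6][O:2][CH:7]=[C:9]1c1ncco1` tells us how they pair: C4 meets C9, and O2 meets C7. Two bonds form in this step, C4-C9 and O2-C7. C4-S6 drops to a single bond. C9-C7, a triple bond on the left, is a double bond on the right. S6 and O2 stay bonded to each other.

Read the product around its new five-membered ring and you pass C4, S6, O2, C7 and C9, with no formal charges left. C4 now has four single bonds, to the methyl group, the cyanomethyl group, S6 and C9, and it is drawn as a stereocentre of one configuration. The cyano group and the oxazole ring are drawn unchanged, and no atom leaves. Now for the height of the barrier.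

No structure was relaxed in a solvent: each number there rests on single points at the gas-phase geometries and is set against the gas phase; energies are electronic, at B3LYP-D3(BJ)/def2-SVP, the barrier counted from the complex of the two partners; 0.5 kcal/mol or less counts as about the same. The calculation gives this ring closure a barrier of 19.2 kcal/mol in the gas phase. In acetonitrile the conductor-like model raises the barrier by 1.2 kcal/mol and SMD raises it by 0.8 kcal/mol. In toluene the conductor-like model raises the barrier by 0.7 kcal/mol and SMD raises it by 0.4 kcal/mol: the second counts as about the same as in the gas phase. Acetonitrile and toluene leave the barrier about where the other does, 0.5 kcal/mol apart, both in the conductor-like model. Charges are IAO charges. The labelled atoms are C4, S6, O2, C9 and C7 of the drawn structures: C4-C9 and O2-C7 form at them, C4-S6 drops to a single bond, C9-C7 goes from a triple bond to a double bond, and S6-O2 is drawn single on both sides. The labelled atoms bear 0.40 e less charge, whatever its sign, at the transition state than at the reactant end of the path. In every 100 steps computed alike whose labelled atoms bear over 0.10 e less charge, signs aside, at the transition state, acetonitrile in the conductor-like model lowers the barrier in 31, raises it in 33 and leaves it about the same in 36: this step belongs to the 33 with the higher barrier; in SMD acetonitrile raises this step's barrier. Oxidised sulfur needs a larger basis than def2-SVP. B3LYP-D3(BJ)/def2-SVP puts this step's gas-phase barrier too low: on the same geometries ωB97M-V/def2-TZVP gives 26.9 kcal/mol.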